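Exam question: for the step `CC(C)C[C@@H:5]1[CH:2]=[CH:9][CH2:6][S:8]1(=O)=O>>CC(C)C/[CH:5]=[CH:2]\[CH:9]=[CH2:6].O=[S:8]=O`, which bonds change, and how high is the barrier between the two sides?

C5-S8 and C6-S8 have to break, and no bond forms between atoms that were unconnected. C5-C2 rises to a double bond, C9-C6 rises to a double bond, and C2-C9 drops to a single bond.

The reactant, `CC(C)C[C@@H:5]1[CH:2]=[CH:9][CH2:6][S:8]1(=O)=O`, is a five-membered ring made of S8, C5, C2, C9 and C6, in that sequence around the ring. S8 carries two doubly bonded oxygens and joins the ring through its two bonds to carbon. C5 is the stereocentre: it bears one hydrogen and the isobutyl side chain. C6 is a methylene group between C9 and S8. C2 and C9 each bear one hydrogen and share the only double bond of the ring.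

Cutting both bonds to S8 leaves a chain of four carbons, C5, C2, C9 and C6, and frees S8 with its two oxygens as sulfur dioxide, `O=[S:8]=O`. Read along the chain, the drawn product `[CH2:6]=[CH:9]/[CH:2]=[CH:5]\CC(C)C` has double bonds at C5-C2 and C9-C6, with the single bond C2-C9 between them: a conjugated diene. The side chain stays on C5, and no hydrogen moves. As drawn, the side chain and C9 stand cis across the C5-C2 double bond, and C5 has ceased to be a stereocentre. S8 holds two bonds to carbon in the reactant and none in the product, while its bonds to oxygen remain. Two bonds break and three carbon-carbon bonds change order, all within this one step. What is left to answer is the height of the saddle point between the two sides.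

No structure was relaxed in a solvent: each number there rests on single points at the gas-phase geometries and is set against the gas phase; energies are electronic, at B3LYP-D3(BJ)/def2-SVP, the barrier counted from the minimum at the reactant end of the path; 0.5 kcal/mol or less counts as about the same. For the loss of sulfur dioxide from the ring, the calculation gives a barrier of 21.4 kcal/mol in the gas phase. The conductor-like model raises the barrier by 1.4 kcal/mol in acetonitrile and raises it by 0.8 kcal/mol in toluene. SMD raises the barrier by 1.2 kcal/mol in acetonitrile and raises it by 0.5 kcal/mol in toluene: the second counts as about the same as in the gas phase. Which of the two continuum models is used, the conductor-like one or SMD, moves the barrier by no more than 0.5 kcal/mol for either solvent. Charges are IAO charges. The labelled atoms are, as drawn, S8 and the ring carbons C5, C2, C9 and C6: C5-S8 and C6-S8 break, C5-C2 and C9-C6 each rise to a double bond, and C2-C9 drops to a single bond. Signs aside, the labelled atoms bear 0.62 e less charge at the transition state than at the reactant end of the path. Of every 100 steps computed alike whose labelled atoms bear over 0.10 e less charge, signs aside, at the transition state, acetonitrile in the conductor-like model lowers the barrier in 31, leaves it about the same in 35 and raises it in 34: this step is one of the 34 with the higher barrier; in SMD acetonitrile raises this step's barrier. B3LYP-D3(BJ)/def2-SVP puts this step's gas-phase barrier too low: on the same geometries ωB97M-V/def2-TZVP gives 35.7 kcal/mol.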